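`CS(=O)(=O)[C:4]([CH:5]=[CH2:6])=[CH2:2].NC(=O)[CH:3]=[CH2:1]`

I start with the ring. Six atoms carry all the change at the saddle point: C1, C2, C4, C5, C6, C3, and back to C1. The diene is `CS(=O)(=O)[C:4]([CH:5]=[CH2:6])=[CH2:2]`, with the methylsulfonyl group on C4. Its partner is `NC(=O)[CH:3]=[CH2:1]`, with the amide group on C3. I go round. C6-C3 forms. C2-C1 forms. C5-C4 rises to a double bond. C6-C5 drops to a single bond, C4-C2 drops to a single bond, and C3-C1 drops to a single bond. The product is `CS(=O)(=O)C1=CC[C@H](C(N)=O)CC1`. The shape at the saddle point is endo, with the diene s-cis.

How high is the climb? And which of several numbers do I mean by that? I fix a convention: unless something else is named, an energy here is an electronic energy at ωB97M-V/def2-TZVP on geometries from B3LYP-D3(BJ)/def2-SVP in the gas phase, and a barrier is counted from the separated molecules. On those terms I get a 12.9 kcal/mol barrier in electronic energy above the separated molecules at ωB97M-V/def2-TZVP//B3LYP-D3(BJ)/def2-SVP in the gas phase.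

Now I change the kind of energy, one move at a time. With the vibrational ground level included, the calculation has a 14.7 kcal/mol barrier in electronic energy with zero-point energy above the separated molecules at ωB97M-V/def2-TZVP//B3LYP-D3(BJ)/def2-SVP in the gas phase. Next comes a 13.9 kcal/mol barrier in enthalpy above the separated molecules at ωB97M-V/def2-TZVP//B3LYP-D3(BJ)/def2-SVP in the gas phase. Then the free energy, where I find a 28.2 kcal/mol barrier in free energy (harmonic, 1 atm) above the separated molecules at ωB97M-V/def2-TZVP//B3LYP-D3(BJ)/def2-SVP in the gas phase. How does that move look at the geometry's own level? There, going from electronic energy to free energy (harmonic, 1 atm) at B3LYP-D3(BJ)/def2-SVP in the gas phase raises the barrier, counted from the separated molecules, by 15.3 kcal/mol.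

The soft vibrations need a word. After Grimme, each vibration's entropy is placed between that of a harmonic oscillator and that of a free rotor, nearer to the rotor the softer the vibration is, while zero-point energy and enthalpy stay harmonic. Treated this way, the step shows a 28.8 kcal/mol barrier in free energy (low modes after Grimme, 1 atm) above the separated molecules at ωB97M-V/def2-TZVP//B3LYP-D3(BJ)/def2-SVP in the gas phase.

Now I keep the geometries and swap the level. Side by side, the barrier in electronic energy above the separated molecules in the gas phase, always with the saddle point and the minima on both sides as optimised at B3LYP-D3(BJ)/def2-SVP, comes to 5.3 kcal/mol at B3LYP-D3(BJ)/def2-SVP, 15.7 kcal/mol at B3LYP/6-31G(d), 5.3 kcal/mol at B3LYP-D3(BJ)/6-31G(d), 12.0 kcal/mol at ωB97X-D/6-311+G(d,p) and 12.9 kcal/mol at ωB97M-V/def2-TZVP. One shift I note by itself: set against B3LYP-D3(BJ)/def2-SVP, B3LYP/6-31G(d)//B3LYP-D3(BJ)/def2-SVP raises the barrier, counted from the separated molecules, by 10.4 kcal/mol, both in electronic energy in the gas phase. Another: set against B3LYP-D3(BJ)/def2-SVP, ωB97X-D/6-311+G(d,p)//B3LYP-D3(BJ)/def2-SVP raises the barrier, counted from the separated molecules, by 6.7 kcal/mol, both in electronic energy in the gas phase.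

What does a surrounding medium do? For acetonitrile, going from the gas phase to the SMD (solvation model based on density) continuum model of acetonitrile at B3LYP-D3(BJ)/def2-SVP, in electronic energy, moves the barrier, counted from the separated molecules, by 0.1 kcal/mol, which counts as about the same. For toluene, going from the gas phase to the SMD (solvation model based on density) continuum model of toluene at B3LYP-D3(BJ)/def2-SVP, in electronic energy, moves the barrier, counted from the separated molecules, by 0.4 kcal/mol, which counts as about the same.

One move is left, the standard state. With it changed, the computed value is a 26.9 kcal/mol barrier in free energy (low modes after Grimme, 1 M) above the separated molecules at ωB97M-V/def2-TZVP//B3LYP-D3(BJ)/def2-SVP in the gas phase.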